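`C/[N+:8]([CH2-:4])=[CH:6]\C.C[C:3]#[C:1]CO`

On the azomethine ylide `[CH2-:4]/[N+:8](C)=[CH:6]/C` a methyl group sits on N8 and a second one on C6, while the other end, C4, is a methylene carbon with the formal negative charge, and N8 bears the formal positive charge. The alkyne always carries a methyl group on C3, and the group on C1 is what varies: hydroxymethyl in `C[C:3]#[C:1]CO`, methoxy in `C[C:3]#[C:1]OC`, methylthio in `C[C:3]#[C:1]SC` and ethyl in `C[C:3]#[C:1]CC`. Two of these groups attach through a heteroatom, oxygen in the methoxy member and sulfur in the methylthio member, each bonded directly to C1. The other two attach through a methylene carbon, and only in the hydroxymethyl member does that carbon bear a hydroxyl group. The reaction as drawn for the hydroxymethyl member is `C/[N+:8]([CH2-:4])=[CH:6]\C.C[C:3]#[C:1]CO>>C[N:8]1[CH2:4][C:1](CO)=[C:3](C)[C@H:6]1C`. Two bonds form in every member: C4-C1 and C6-C3. C6-N8 drops to a single bond, and C3-C1 goes from the triple bond of the alkyne to the double bond of the product. At the transition state the reacting atoms form a ring of five atoms: C1, C3, C6, N8 and C4. The product `C[C:3]1=[C:1](CO)[CH2:4][N:8](C)[C@@H:6]1C` has a methyl group on C3 and the varied group on C1.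

The forecaster reasoned that the barrier would depend mainly on the height of the alkyne's empty pi orbital. A group feeding electron density into the alkyne should raise that orbital and slow the reaction. A group pulling density or offering a stabilising contact should speed it. The forecaster expected the hydroxymethyl member to have a weak inductive pull and a hydroxyl contact, giving a barrier below that of the ethyl member. The ethyl member would serve as the plain reference. Sulfur on C1 was thought to be a poor donor, and the methylthio member should therefore sit a little above the ethyl member. Oxygen on C1 was thought to be a strong donor, and the methoxy member should have the highest barrier of the four.

Throughout, unless something else is named, barriers are counted from the separated molecules and given in electronic energy, in the gas phase, at ωB97M-V/def2-TZVP//B3LYP-D3(BJ)/def2-SVP. The blind forecast that the barriers would rise in the order the hydroxymethyl member, the ethyl member, the methylthio member and the methoxy member does not hold: in rising order of the barrier in electronic energy above the separated molecules at ωB97M-V/def2-TZVP//B3LYP-D3(BJ)/def2-SVP in the gas phase: the methylthio member, -3.2 kcal/mol; the hydroxymethyl member, -1.8 kcal/mol; the methoxy member, -0.4 kcal/mol; the ethyl member, 1.2 kcal/mol. The computed barriers span a range of 4.4 kcal/mol between the lowest and the highest value of the barrier in electronic energy above the separated molecules at ωB97M-V/def2-TZVP//B3LYP-D3(BJ)/def2-SVP in the gas phase in the series.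

The quantity to set beside them now is the energy of the whole reaction: in rising order of the reaction energy in electronic energy between the separate, relaxed molecules of the two sides at ωB97M-V/def2-TZVP//B3LYP-D3(BJ)/def2-SVP in the gas phase: the methoxy member, -98.9 kcal/mol; the methylthio member, -91.9 kcal/mol, and the hydroxymethyl member, -91.6 kcal/mol, about the same; the ethyl member, -89.6 kcal/mol. Does the reaction energy go along with the barrier here?

Among the four members, in three of the five pairs that differ in both, the lower barrier in electronic energy above the separated molecules at ωB97M-V/def2-TZVP//B3LYP-D3(BJ)/def2-SVP in the gas phase goes with the lower reaction energy between the separate, relaxed molecules of the two sides, in the other two with the higher: the two do not go one way together; in one further pair the barrier differs though the reaction energy does not.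

Next come bond orders and charges; by bond order is meant the Wiberg bond order in the IAO basis, by charge the IAO charge, at B3LYP-D3(BJ)/def2-SVP. How far have the new bonds come? The transition state is early in all four members. On average the two forming bonds stand at 16% of their change in bond order at the transition state of the hydroxymethyl member, and on average the two forming bonds stand at 13% of their change in bond order at the transition state of the methoxy member. On average the two forming bonds stand at 14% of their change in bond order at the transition state of the methylthio member, and on average the two forming bonds stand at 18% of their change in bond order at the transition state of the ethyl member.

How evenly do the two new bonds change? In rising order of the synchronicity at the transition state: the methoxy member, 0.84; the ethyl member, 0.95, and the methylthio member, 0.95, and the hydroxymethyl member, 0.98, about the same. C4-C1 and C6-C3 are about equally far along at the transition state of the hydroxymethyl member, and C6-C3 and C4-C1 are about equally far along at the transition state of the methylthio member. C4-C1 and C6-C3 are about equally far along at the transition state of the ethyl member.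

The charges on the alkyne carbons are the remaining contrast between the members. At the carbon with the methyl group, in rising order of the charge on C3 at the transition state: the methoxy member, -0.18 e; the ethyl member, -0.10 e, and the methylthio member, -0.10 e, and the hydroxymethyl member, -0.09 e, about the same. At C1, which bears the varied group, the calculation places a charge of -0.11 e on C1 at the transition state of the hydroxymethyl member and a charge of 0.09 e on C1 at the transition state of the methoxy member. The two remaining members carry a charge of -0.26 e on C1 at the transition state of the methylthio member and a charge of -0.09 e on C1 at the transition state of the ethyl member. Does the charge on C1 at the transition state go along with the barrier?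

Among the four members, in four of the five pairs that differ in both, the lower barrier in electronic energy above the separated molecules at ωB97M-V/def2-TZVP//B3LYP-D3(BJ)/def2-SVP in the gas phase goes with the more negative charge on C1 at the transition state, in the other one with the more positive; in one further pair the barrier differs though that charge does not.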